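`c1ccc([C:9]#[N+:3][S-:2])cc1.CCCC[C:5]#[CH:8]`

C9-C8 and S2-C5 have to be made in `c1ccc([C:9]#[N+:3][S-:2])cc1.CCCC[C:5]#[CH:8]>>CCCC[c:5]1[s:2][n:3][c:9](-c2ccccc2)[cH:8]1`, but what else changes between the labelled atoms?

As drawn, from left to right, this step is a 1,3-dipolar cycloaddition of a nitrile sulfide to an alkyne.

Take the two molecules on the left in turn. `[S-:2][N+:3]#[C:9]c1ccccc1` is benzonitrile sulfide, with a chain of three reacting atoms, C9, N3 and S2. C9 bears a phenyl ring and is triple-bonded to N3. N3 carries a formal positive charge, and S2, the end of the chain, carries a formal negative charge. `[CH:8]#[C:5]CCCC` is a terminal alkyne: C8 is its end carbon, with one hydrogen, and C5 bears an unbranched butyl chain, with a triple bond between the two.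

Now the bonds. C9-C8 forms between the phenyl-bearing carbon and the hydrogen-bearing end of the alkyne. S2-C5 forms between the sulfur and the butyl-bearing alkyne carbon. These two new bonds close a five-membered ring of S2, N3, C9, C8 and C5, and that ring, an isothiazole, is the core of `CCCC[c:5]1[cH:8][c:9](-c2ccccc2)[n:3][s:2]1`. No bond is drawn as breaking. C9-N3 is a triple bond on the left and a ring bond on the right, and C8-C5 is drawn the same way. The formal charges on N3 and S2 are absent from the product. There C8, with its hydrogen, lies between C9 and C5.

One level serves throughout, B3LYP-D3(BJ)/def2-SVP, and the energies are electronic; a solvent model enters by single points alone, on the geometries optimised in the gas phase; as its zero a barrier has the separated molecules. This step's barrier stands at 7.4 kcal/mol in the gas phase and at 8.7 kcal/mol in a conductor-like polarizable continuum model of toluene; that makes a shift of +1.3 kcal/mol. Among the steps counted for the class, 413 in all, the shift of the barrier has +1.3 kcal/mol as its median and +1.0 kcal/mol to +2.0 kcal/mol as the span of eight in ten; this step, itself counted, lies within that span. With a further step of the class in view, add 1.3 kcal/mol to the value in the gas phase, and the result estimates that step's barrier in the conductor-like model of toluene; the margin that goes with the estimate is 0.7 kcal/mol, the farthest that the span runs from its median; the margin tells how well the one medium's barrier can stand in for the other's, nothing on the continuum model's accuracy; at 0.7 kcal/mol the margin is over half of the median's 1.3 kcal/mol: the rule says which way the barrier shifts rather than how far. For the step at hand, 7.4 kcal/mol plus 1.3 kcal/mol gives 8.7 kcal/mol, the very value computed in the conductor-like model of toluene, to the tenth; the barrier in the gas phase, left as it is, lies 1.3 kcal/mol from the value computed in the conductor-like model of toluene.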